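`C[CH2:8][C@@:6](C)(N)[CH2:1][CH:4]=O`

Reading the drawing: C6 holds no hydrogen and carries a methyl group, an amino group, the ethyl group whose methylene carbon is C8, and the methylene carbon C1; next to C1 stands the aldehyde carbon C4, with its one hydrogen and its carbonyl oxygen. The step as drawn: `C[CH2:8][C@@:6](C)(N)[CH2:1][CH:4]=O>>C[C:6](N)=[CH2:1].C[CH2:8][CH:4]=O`. What changes in this step is this: a carbon-carbon bond forms, two carbon-carbon bonds break and a carbon-carbon single bond becomes a double bond; the class of this step holds steps that start from one molecule, taken from two public data sets and computed anew, that share one pattern of such changes with it. The class takes in which changing bonds share an atom and leaves out all else in a structure; in size the members go up to 10 non-hydrogen atoms.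

The reactant is one open-chain molecule, a beta-amino aldehyde, and C6 is its stereocentre, with four different groups on it. C8 starts on C6 and ends on C4: C8-C4 forms and C6-C8 breaks. C1-C4 breaks in the same step, and this parts the carbon chain into two pieces. C6-C1 rises to a double bond. At the saddle point the reacting atoms C8, C6, C1 and C4 form a ring of four atoms. Two molecules come out. One is an enamine, in which C6 now bears the double bond to the methylene end C1. The other is propanal, where the aldehyde carbon C4 now bears the ethyl group through C8.

The two barriers told here count from the minimum at the reactant end of the path; in this class one molecule passes through the saddle point; all at B3LYP-D3(BJ)/def2-SVP in the gas phase, the geometries and harmonic frequencies too. The energy that vibrations keep at absolute zero, the zero-point energy, differs between starting point and saddle point: that difference is added to the electronic barrier. The electronic barrier of this step, 63.3 kcal/mol, becomes 61.2 kcal/mol with zero-point energy: the correction amounts to -2.1 kcal/mol. -2.8 kcal/mol is the median correction over 406 of the class's steps, and -3.8 kcal/mol to -2.0 kcal/mol holds four in five of them; the step told here lies inside that range. The rule to carry over: electronic barrier less 2.8 kcal/mol gives the barrier with zero-point energy, within 1.0 kcal/mol for at least four in five counted steps. The rule's answer for this step is 60.5 kcal/mol, the calculated barrier 61.2 kcal/mol; they part by 0.7 kcal/mol: inside the margin.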